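`F/[CH:7]=[CH:6]/[CH:8]=[CH:2]/CCCC[CH:4]=[CH2:1]`

Start with what sits on the carbons that react. C7 carries a fluorine and is double-bonded to C6. C6 is joined by a single bond to C8, and C8 is double-bonded to C2. C2 carries a chain of four methylene groups. The far end of that chain is C4, which is double-bonded to C1, a bare methylene end with nothing on it. As drawn: `F/[CH:7]=[CH:6]/[CH:8]=[CH:2]/CCCC[CH:4]=[CH2:1]>>F[C@H:7]1[CH2:1][C@@H:4]2CCCC[C@H:2]2[CH:8]=[CH:6]1`.

As drawn, from left to right, this step is an intramolecular Diels-Alder reaction.

Two bonds form, C2-C4 and C7-C1. C8-C6 rises to a double bond, while C2-C8, C6-C7 and C4-C1 each drop to a single bond. The path taken here is the trans one: at the saddle point the ring fusion is trans.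

The forecaster reasoned that both partners were plain hydrocarbon pi systems and that the fluorine was a weak perturbation. It expected an ordinary thermal barrier for two unactivated partners, lowered a little by the tether. It reasoned that the short tether would constrain C2-C4 and that the fluorine on C7 would delay bonding at that end, so C2-C4 should change before C7-C1. The forecaster expected both bonds to form in a single passage with no intermediate, so the path should run in one stage. It pictured a saddle point with the bonds only partly formed and guessed that the transition state would be central.

Now to the path itself. On its energies, unless the sentence names something else, read every energy as electronic energy at B3LYP-D3(BJ)/def2-SVP in the gas phase and every barrier as measured from the minimum at the reactant end of the path. Bond orders are Wiberg bond orders in the IAO basis.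

Take C2-C4 and C7-C1: 3% of the way along the stretch of the path in which the bonds change, the electronic energy at B3LYP-D3(BJ)/def2-SVP in the gas phase lies 8.0 kcal/mol above the minimum at the reactant end of the path; C2-C4 measures 2.74 Å (bond order 0.05), C7-C1 measures 2.67 Å (0.06).

Where does the transition state lie? 44% of the stretch of the path in which the bonds change lies before the transition state. The blind forecast that the transition state would be central does not hold: the two forming bonds have made 33% of their change in bond order at the transition state, on average: by that measure (under 40% early, over 60% late) it is early; where it lies on the way, in per cent of the stretch, is another measure.

How high is the climb? The computed climb comes out as a 22.2 kcal/mol barrier in electronic energy above the minimum at the reactant end of the path at ωB97M-V/def2-TZVP//B3LYP-D3(BJ)/def2-SVP in the gas phase. Beside it stands a 16.1 kcal/mol barrier in electronic energy above the minimum at the reactant end of the path at B3LYP-D3(BJ)/def2-SVP in the gas phase. The blind forecast of 23.0 kcal/mol for the barrier in electronic energy above the minimum at the reactant end of the path at B3LYP-D3(BJ)/def2-SVP in the gas phase proved 6.9 kcal/mol too high.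

Do the two new bonds change together or one after the other? At the transition state, C7-C1 and C2-C4 are about equally far along. C2-C4 reaches half of its change at 55% of the stretch of the path in which the bonds change, and C7-C1 reaches half of its change at 53% of that stretch. The blind forecast that C2-C4 would change before C7-C1 along the path stays open: the calculation does not settle it.

On the shape of the path, the forecast that the path would run in one stage holds: the path has a single stage.

Now look again at C2-C4 and C7-C1: 99% of the way along the stretch of the path in which the bonds change, the electronic energy at B3LYP-D3(BJ)/def2-SVP in the gas phase lies 31.1 kcal/mol below the minimum at the reactant end of the path; C2-C4 measures 1.70 Å (bond order 0.92), C7-C1 measures 1.63 Å (0.95).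

At 99% of that stretch the path is not yet at its end: the energy there lies 15.7 kcal/mol above the minimum at the product end of the path. The calculation gives a -46.8 kcal/mol reaction energy in electronic energy between the minima at the two ends of the path at B3LYP-D3(BJ)/def2-SVP in the gas phase.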